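`c1ccc([C:7]#[N+:6][CH2-:4])cc1.FC(F)(F)C[C:2]#[CH:3]>>FC(F)(F)C[C:2]1=[CH:3][C:7](c2ccccc2)=[N:6][CH2:4]1`

`c1ccc([C:7]#[N+:6][CH2-:4])cc1.FC(F)(F)OC[C:2]#[CH:3]>>FC(F)(F)OC[C:2]1=[CH:3][C:7](c2ccccc2)=[N:6][CH2:4]1`

As drawn, from left to right, either reaction is a 1,3-dipolar cycloaddition of a nitrile ylide to an alkyne.

The two structures differ at one place: the trifluoromethyl member carries a trifluoromethyl group on the methylene carbon of its alkyne, and the trifluoromethoxy member carries a trifluoromethoxy group on that carbon, with an oxygen atom between the methylene carbon and the carbon that bears the three fluorine atoms. The nitrile ylide is one and the same molecule in both members: a phenyl ring stands on C7, C7 is triply bonded to the positively charged N6, and N6 is bonded to the negatively charged methylene carbon C4. The alkyne is terminal in both: C3 bears a hydrogen atom, and C2 bears the methylene carbon with the changed group. In each reaction two bonds form, C7-C3 and C4-C2, joining the phenyl-bearing end of the ylide to the terminal alkyne carbon and its methylene end to the internal one. No bond breaks as drawn. The triple bond C3-C2 is drawn as a double bond in the product. The changed group stands on neither C2 nor C3: the methylene carbon that carries it is bonded to C2, an atom that gains a bond, so one carbon atom separates the group from C2. Each product is a five-membered ring of four carbon atoms and one nitrogen atom, holding one carbon-carbon double bond and one carbon-nitrogen double bond, with the phenyl ring on the carbon of the carbon-nitrogen double bond. C4 stands in that ring as a methylene carbon between N6 and C2.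

One set of geometries, from the gas phase, serves both media; all barriers here are electronic energies from one level, B3LYP-D3(BJ)/def2-SVP; for either member a barrier is the height above the separated molecules; no lower barrier is named where the two lie within 1.0 kcal/mol.

In the gas phase the calculation gives 4.6 kcal/mol for the trifluoromethyl member and 2.2 kcal/mol for the trifluoromethoxy member, a gap of 2.4 kcal/mol with the trifluoromethoxy member as the lower.

The trifluoromethyl member's barrier stands at 5.3 kcal/mol and the trifluoromethoxy member's at 2.7 kcal/mol in a conductor-like polarizable continuum model of toluene: the two lie 2.6 kcal/mol apart, and the trifluoromethoxy member has the lower barrier.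

Going from the gas phase to the conductor-like model of toluene, the barrier of the trifluoromethyl member moves by +0.7 kcal/mol, that of the trifluoromethoxy member by +0.5 kcal/mol; the gap, the trifluoromethoxy member's barrier less the trifluoromethyl member's, goes from -2.4 kcal/mol to -2.6 kcal/mol: a move of 0.2 kcal/mol.

Over 136 counted pairs, made of 153 reactions of this class, the median size of a barrier's move is 1.0 kcal/mol, that of a gap's move 0.3 kcal/mol; 0.5 kcal/mol or less holds for eight of ten gaps; of the 99 pairs whose gap is called in the gas phase, the order is kept in the conductor-like model of toluene by 94, turned round by none and too close to call for 5; the count holds this pair too.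

Where a further pair of the class comes in, the gap in the gas phase stands for the gap in the conductor-like model of toluene, give or take 0.5 kcal/mol in eight cases of ten; a single barrier is another matter: its median move, 1.0 kcal/mol, is at least twice the gap's, 0.3 kcal/mol; the 0.5 kcal/mol comes from the spread of the gaps' moves and holds nothing of the error of the continuum model.

This pair's own move of the gap, 0.2 kcal/mol, lies within the 0.5 kcal/mol of eight in ten; the trifluoromethoxy member has the lower barrier in the gas phase and in the conductor-like model of toluene alike: the order holds.

How often such an estimate holds was counted on some computed cases of the class; for further cases it may hold less often.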